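A: Start at the reactant end of the path, with the open chain on the left of this drawing: `N#C[C:9](=[CH2:3])[CH-:8][N+:4]#[C:6]C1CCC1>>N#C[C:9]1=[CH:8][N:4]=[C:6](C2CCC2)[CH2:3]1`.

B: Walk me along the chain, atom by atom.

A: C3 is a terminal methylene carbon, double-bonded to C9. C9 also carries the cyano group and is joined by a single bond to C8. C8 has one hydrogen and a minus sign in the drawing. C8 is bonded to N4, which has a plus sign. N4 is triply bonded to C6, and C6 carries the cyclobutyl group.

B: C3 and C6 stand at the two ends of that stretch. Now the right-hand side.

A: The product has a ring of five atoms. Its atoms run C3, C6, N4, C8, C9 and back to C3. One bond forms, C6-C3, and none breaks.

B: Now the multiple bonds in the drawing.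

A: C9-C3 drops to a single bond and C8-C9 rises to a double bond. C6-N4 is drawn triple on the left and double on the right. The signs on C8 and N4 are gone from the product drawing, which is neutral. The cyano group and the cyclobutyl group stay as drawn.

A: The step drawn here, read from left to right, is a 1,5-electrocyclisation of a C-vinyl nitrile ylide.

B: One line on the numbers to come. The setting, unless another is named: electronic energy, B3LYP-D3(BJ)/def2-SVP, the gas phase, with a barrier measured from the minimum at the reactant end of the path. Bond orders are Wiberg bond orders in the IAO basis and charges are IAO charges.

B: C6-C3 is the bond to watch. How long is it partway up the climb, and what is the energy there?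

A: Once 26% of the stretch of the path in which the bonds change lies behind, the electronic energy at B3LYP-D3(BJ)/def2-SVP in the gas phase has come to 11.5 kcal/mol above the minimum at the reactant end of the path; C6-C3 measures 2.52 Å (bond order 0.26).

B: Where does the transition state lie?

A: The transition state lies at 32% of the stretch of the path in which the bonds change.

B: How high is it?

A: The climb comes out as a barrier of 11.8 kcal/mol at B3LYP-D3(BJ)/def2-SVP in the gas phase, in electronic energy, above the minimum at the reactant end of the path. Beside it stands a barrier of 9.1 kcal/mol at ωB97M-V/def2-TZVP//B3LYP-D3(BJ)/def2-SVP in the gas phase, in electronic energy, above the minimum at the reactant end of the path.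

B: How far has the bond change come at that saddle point?

A: Judged by how far the bond change has come at the transition state, 24% (under 40% early, over 60% late), the transition state is early; the per cent of the stretch says where it lies on the way, which is another measure. Along the path the bonds change in one stage.

B: At what point of the stretch is C6-C3 midway through its change?

A: C6-C3 reaches half of its change at 51% of the stretch of the path in which the bonds change.

B: And C6-C3 on the far side of the saddle point: how long is it there, and where does the energy stand?

A: Once 74% of the stretch of the path in which the bonds change lies behind, the electronic energy at B3LYP-D3(BJ)/def2-SVP in the gas phase has come to 8.5 kcal/mol below the minimum at the reactant end of the path; C6-C3 measures 1.95 Å (bond order 0.81). The path goes on beyond the point at 74% of that stretch: the energy there is still 36.1 kcal/mol above the minimum at the product end of the path. The step comes with a -44.6 kcal/mol reaction energy at B3LYP-D3(BJ)/def2-SVP in the gas phase, in electronic energy, between the minima at the two ends of the path. On the same geometries the more reliable ωB97M-V/def2-TZVP gives this step a reaction energy of -52.7 kcal/mol.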